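Let us start with what we can read off the board. We have two dienes, `C=CC(=C)C#N` and `C=CC(=C)C`, and each meets the same aldehyde, `[O:2]=[CH:3]c1cccs1`, whose carbonyl carbon C3 carries the thiophene ring. We write the cyano case with its labels as `N#C[C:5]([CH:8]=[CH2:6])=[CH2:4].c1csc([CH:3]=[O:2])c1>>N#C[C:5]1=[CH:8][CH2:6][C@@H:3](c2cccs2)[O:2][CH2:4]1`. Two bonds form, C6-C3 and C4-O2, and a ring of six atoms closes. We also see C3-O2, C5-C4 and C6-C8 each drop to a single bond, while C8-C5 rises to a double bond. Both members go by the endo path.

The one thing we change is the group on C5: a cyano group in one member, a methyl group in the other. C5 gains no new neighbour of its own, but it stands directly beside C4, the terminus that takes O2, and C8 separates it from C6.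

The forecaster pictured the carbonyl carbon as the electrophilic end, and it reasoned that a diene able to push density into C3 would react best. The forecaster reasoned that a methyl group would donate weakly into the diene and raise its filled frontier orbital. It reasoned that the cyano group would withdraw density and make the diene a poorer nucleophile toward C3. The forecaster mistakenly thought that the cyano group would polarize the diene in the sense of the other regiochemistry, and that the methyl group would polarize it in the sense of the one at hand; in fact the cyano group makes C4 the electrophilic end, which suits its bonding to O2, and the methyl group probably does the reverse. The forecaster expected the methyl member to have the lower barrier, with a clear gap to the cyano member.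

What follows is electronic energy at ωB97M-V/def2-TZVP on geometries from B3LYP-D3(BJ)/def2-SVP in the gas phase wherever nothing else is named, with each barrier counted from the separated molecules. The blind forecast that the methyl member would have the lower barrier does not hold: the barrier in electronic energy above the separated molecules at ωB97M-V/def2-TZVP//B3LYP-D3(BJ)/def2-SVP in the gas phase for the methyl member, 28.4 kcal/mol, is higher than that for the cyano member, 25.2 kcal/mol. As for the size of the gap, the blind forecast of 4.0 kcal/mol for the gap by which the methyl member would lie below the other, both barriers taken in electronic energy above the separated molecules at ωB97M-V/def2-TZVP//B3LYP-D3(BJ)/def2-SVP in the gas phase, came out 7.2 kcal/mol too large. In the calculation, taken from one member to the other, the barrier in electronic energy above the separated molecules at ωB97M-V/def2-TZVP//B3LYP-D3(BJ)/def2-SVP in the gas phase of the cyano member lies 3.2 kcal/mol below that of the methyl member. We put one more pair of barriers on the board, and here the barrier in electronic energy above the separated molecules at B3LYP-D3(BJ)/def2-SVP in the gas phase for the cyano member, 18.9 kcal/mol, is lower than that for the methyl member, 22.7 kcal/mol.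

Now we go to the two transition states and take the bonds one at a time. The group sits beside C4, and the bond we ask about next is C4-O2. Bond orders are Wiberg bond orders in the IAO basis, at B3LYP-D3(BJ)/def2-SVP. At the oxygen end, C4-O2 at the transition state of the methyl member, 1.96 Å, is longer than that bond at the transition state of the cyano member, 1.78 Å, and the share of its change in bond order that C4-O2 has made at the transition state of the cyano member, 55%, is larger than that at the transition state of the methyl member, 43%. Across the forming ring stands C6-C3, the other new bond. C6-C3 at the transition state of the cyano member, 2.30 Å, is longer than that bond at the transition state of the methyl member, 2.09 Å, and the share of its change in bond order that C6-C3 has made at the transition state of the methyl member, 44%, is larger than that at the transition state of the cyano member, 32%. We now set the two new bonds of each member side by side. At the transition state of the methyl member, C6-C3 and C4-O2 are about equally far along, and C4-O2 is further along than C6-C3 at the transition state of the cyano member. Along the path as a whole, the transition state is central in both members. At the end of the step, the reaction energy in electronic energy between the separate, relaxed molecules of the two sides at ωB97M-V/def2-TZVP//B3LYP-D3(BJ)/def2-SVP in the gas phase for the methyl member, -23.4 kcal/mol, and that for the cyano member, -23.5 kcal/mol, are about the same.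

That leaves one question for the board. Does the C4-O2 distance at the transition state go along with the barrier here?

In this pair the lower barrier in electronic energy above the separated molecules at ωB97M-V/def2-TZVP//B3LYP-D3(BJ)/def2-SVP in the gas phase goes with the shorter C4-O2 distance at the transition state.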